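`CO[C:5]([CH:2]=[CH2:6])=[CH2:4].O=C1OC[CH:3]=[CH:7]1`

The ring of atoms in which the bonds change has six members, C3, C6, C2, C5, C4 and C7, and the reaction as drawn is `CO[C:5]([CH:2]=[CH2:6])=[CH2:4].O=C1OC[CH:3]=[CH:7]1>>CO[C:5]1=[CH:2][CH2:6][C@H:3]2COC(=O)[C@H:7]2[CH2:4]1`. The step drawn here, read from left to right, is a Diels-Alder reaction. Two molecules stand on the left side. One is the diene `[CH2:6]=[CH:2][C:5](=[CH2:4])OC`, an open chain of four carbons in the order C4, C5, C2, C6, with its double bonds at C5-C4 and C6-C2 and a single bond, C2-C5, between them. C4 and C6 are the methylene ends of this chain, and the methoxy group sits on the inner carbon C5. The other molecule is `O=C1[CH:7]=[CH:3]CO1`, a five-membered lactone ring with one carbon-carbon double bond, C3-C7. The carbonyl carbon of the ring sits on C7, and the ring methylene sits on C3. One molecule stands on the right side: `CO[C:5]1=[CH:2][CH2:6][C@H:3]2COC(=O)[C@H:7]2[CH2:4]1`, in which a six-membered carbon ring shares the edge C3-C7 with the five-membered lactone ring. Two bonds form, C6-C3 and C4-C7. C6-C2 drops to a single bond. C5-C4 drops to a single bond. C3-C7 drops to a single bond. C2-C5 rises to a double bond. The drawing of the product marks C3 and C7 as stereocentres, each bearing one hydrogen. In this class two molecules become one; geometries, harmonic frequencies and energies are all computed at B3LYP-D3(BJ)/def2-SVP in the gas phase; both reaction energies are differences between the separate, relaxed molecules of the two sides, product side less reactant side. The electronic reaction energy of this step, -44.3 kcal/mol, becomes -38.9 kcal/mol with zero-point energy: the correction amounts to +5.4 kcal/mol. Zero-point energy is what vibrations hold even at absolute zero; two molecules end as one, so free motion has turned into further vibrations, and the product side holds more zero-point energy. Across all classes, over 22,029 computed steps in which two molecules become one (none larger than 28 non-hydrogen atoms), the median of the corrections is +4.5 kcal/mol and four in five fall between +3.4 kcal/mol and +5.6 kcal/mol; for a step whose class is not counted, that gives: electronic reaction energy plus 4.5 kcal/mol, margin 1.1 kcal/mol. That margin comes from the classes counted, most of them cycloadditions, and holds less often outside them. In this one class 4,083 steps are counted: median correction +5.1 kcal/mol, four fifths of them between +3.6 kcal/mol and +5.6 kcal/mol; the step told here stands inside that range. The class's rule gives a further step's reaction energy with zero-point energy as its electronic reaction energy plus 5.1 kcal/mol, give or take 1.5 kcal/mol (how far that range reaches from its median); such a margin covers the correction alone and says nothing of how accurate either reaction energy is. Worked on this step, the rule by the count of molecules gives -39.8 kcal/mol; computed: -38.9 kcal/mol; 0.9 kcal/mol apart, inside the count's margin of 1.1 kcal/mol. With the class's median instead, -44.3 kcal/mol plus 5.1 kcal/mol makes -39.2 kcal/mol, 0.3 kcal/mol away from the computed -38.9 kcal/mol, inside the class's margin of 1.5 kcal/mol; the nearer estimate is the class's.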